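Look at the reaction as drawn: `C[C:7](Cl)=[C:5]=O.COC(C)=[C:2]=[O:1]>>CO/C(C)=[C:2]1\[C@:7](C)(Cl)[C:5](=O)[O:1]1`.

Two bonds have to be made, C7-C2 and C5-O1. Which have to be broken? No atoms part company here. C7-C5 drops to a single bond, and C2-O1 drops to a single bond.

So what are you looking at on the left? Two ketenes, each with a central carbon that carries two double bonds. In `C[C:7](Cl)=[C:5]=O` that central carbon is C5, with its carbonyl oxygen on one side and C7 on the other, and C7 bears a methyl group and a chlorine. In `COC(C)=[C:2]=[O:1]` the central carbon is C2, with O1 on one side and, on the other, a carbon bearing a methyl group and a methoxy group.

Which atom goes where? Follow the labels. C7 joins C2, and O1 joins C5. Now walk round the new connections: C2 to C7, C7 to C5, C5 to O1, and O1 back to C2. That is a four-membered ring in the product, and the ring is a lactone: C5 keeps its carbonyl oxygen and now holds O1 as well.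

What becomes of the rest? C2 keeps its double bond to the carbon with the methyl and methoxy groups, and in the product that double bond stands outside the ring. C7 ends up with four different neighbours, namely methyl, chlorine, C2 and C5, so it is a stereocentre, and the product is drawn with one configuration there and one geometry at the outer double bond. All of this happens in a single step, over one saddle point.

Each number in a solvent rests on single points at the gas-phase geometries, in electronic energy at B3LYP-D3(BJ)/def2-SVP, and is set against the gas phase; the barrier is counted from the complex of the two partners; up to 0.5 kcal/mol counts as about the same. The calculation gives this step a barrier of 18.4 kcal/mol in the gas phase. The conductor-like model lowers the barrier by 2.2 kcal/mol in acetonitrile and lowers it by 1.2 kcal/mol in toluene. SMD lowers the barrier by 2.0 kcal/mol in acetonitrile and lowers it by 1.0 kcal/mol in toluene. Which of the two continuum models is used, the conductor-like one or SMD, moves the barrier by no more than 0.5 kcal/mol for either solvent. Charges are IAO charges. The labelled atoms are C2 and C5, the central carbons of the two ketenes, C7, the carbon bearing methyl and chlorine, and O1, the oxygen on C2; at them C7-C2 forms, C5-O1 forms, C7-C5 drops to a single bond and C2-O1 drops to a single bond. At the transition state the labelled atoms bear about as much charge, signs aside, as at the reactant end of the path. Take 100 steps computed alike whose labelled atoms bear about as much charge, signs aside, at the transition state: acetonitrile in the conductor-like model lowers the barrier in 55 of them, leaves it about the same in 33 and raises it in 12; this step is among the 55 with the lower barrier; in SMD acetonitrile lowers this step's barrier.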